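`COC(OC)[C:8](=[O:3])[SiH3:9]`

Start with what sits around the reacting atoms. C8 is a carbonyl carbon: it is double-bonded to O3, it carries a silyl group through Si9, and its third neighbour is a carbon with two methoxy groups. Here is the step as drawn: `COC(OC)[C:8](=[O:3])[SiH3:9]>>COC(OC)[C:8][O:3][SiH3:9]`. The step drawn here, read from left to right, is a 1,2-shift of silicon from carbon to oxygen in an acylsilane. What changes? The Si9-O3 bond forms, the Si9-C8 bond breaks, and C8-O3 drops to a single bond. In the product C8 keeps two substituents, O3 and the carbon with the two methoxy groups.

What would you expect from these structures alone? The forecaster expected silicon to migrate readily because the silicon-oxygen bond would be much stronger than the silicon-carbon bond it replaces. It argued that the lost carbonyl pi bond should work against the shift. The forecaster assumed that the carbon with its two methoxy groups would have a weak influence on the energetics. The forecaster expected the rearrangement to be clearly uphill. It reasoned that the barrier should lie above the product because the three-center migration would need further distortion. The forecaster guessed one number for the barrier and one for the reaction energy.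

So how high is the climb? The level is ωB97M-V/def2-TZVP//B3LYP-D3(BJ)/def2-SVP in the gas phase and the energies are given in electronic energy, unless something else is named; a barrier is counted from the reactant at its lowest located minimum. For this saddle point the calculation gives a 34.1 kcal/mol barrier in electronic energy above the reactant at its lowest located minimum at ωB97M-V/def2-TZVP//B3LYP-D3(BJ)/def2-SVP in the gas phase. The blind forecast of 34.0 kcal/mol for the barrier in electronic energy above the reactant at its lowest located minimum at ωB97M-V/def2-TZVP//B3LYP-D3(BJ)/def2-SVP in the gas phase lies 0.1 kcal/mol under the calculated value and counts as a hit.

Is that the one number you can quote? Go through the kinds of energy in turn, with the bare electronic energy as your start. Include the zero-point energy and you reach a 33.4 kcal/mol barrier in electronic energy with zero-point energy above the reactant at its lowest located minimum at ωB97M-V/def2-TZVP//B3LYP-D3(BJ)/def2-SVP in the gas phase. For enthalpy you get a 33.0 kcal/mol barrier in enthalpy above the reactant at its lowest located minimum at ωB97M-V/def2-TZVP//B3LYP-D3(BJ)/def2-SVP in the gas phase. Free energy then brings a 33.5 kcal/mol barrier in free energy (harmonic, 1 atm) above the reactant at its lowest located minimum at ωB97M-V/def2-TZVP//B3LYP-D3(BJ)/def2-SVP in the gas phase. Treat the low modes separately and you arrive at a 33.6 kcal/mol barrier in free energy (low modes after Grimme, 1 atm) above the reactant at its lowest located minimum at ωB97M-V/def2-TZVP//B3LYP-D3(BJ)/def2-SVP in the gas phase. What is a standard state? The standard state of a free energy for a dissolved species fixes the reference concentration at which that species is counted. Change it and the harmonic treatment has a 33.5 kcal/mol barrier in free energy (harmonic, 1 M) above the reactant at its lowest located minimum at ωB97M-V/def2-TZVP//B3LYP-D3(BJ)/def2-SVP in the gas phase. With the low modes treated as before, you land on a 33.6 kcal/mol barrier in free energy (low modes after Grimme, 1 M) above the reactant at its lowest located minimum at ωB97M-V/def2-TZVP//B3LYP-D3(BJ)/def2-SVP in the gas phase.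

Where does the step lead? The path ends at a 29.3 kcal/mol reaction energy in electronic energy between the minima at the two ends of the path at ωB97M-V/def2-TZVP//B3LYP-D3(BJ)/def2-SVP in the gas phase. You also meet a 36.3 kcal/mol reaction energy in electronic energy between the minima at the two ends of the path at B3LYP-D3(BJ)/def2-SVP in the gas phase. The calculation adds a 31.1 kcal/mol reaction energy in electronic energy between the separate, relaxed molecules of the two sides at ωB97M-V/def2-TZVP//B3LYP-D3(BJ)/def2-SVP in the gas phase. On the energy of the whole step, the blind forecast of 22.0 kcal/mol for the reaction energy in electronic energy between the separate, relaxed molecules of the two sides at ωB97M-V/def2-TZVP//B3LYP-D3(BJ)/def2-SVP in the gas phase lies 9.1 kcal/mol under the calculated value.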